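The groups on the reacting atoms can be read straight off the drawing: `C=[N:4][C:9](=O)[O:6][C:3](=C)C>>C=[N:4][C:3](=C)C.O=[C:9]=[O:6]`. C3 carries a methyl group and a methylene end on a double bond, and its third link goes to O6. O6 sits on the carbonyl carbon C9, which holds a doubly bonded oxygen of its own. The other link from C9 goes to N4, and N4 carries a methylene end on a double bond as well. So a chain of four atoms runs C3, O6, C9, N4.

Compare the two sides of the arrow. The methyl group and both methylene ends stay where they are. C3-N4 forms, C3-O6 breaks and C9-N4 breaks, so two bonds go and one new one comes. C9-O6 rises to a double bond, and C9 leaves with its two oxygens as carbon dioxide. Only these four atoms carry a bond change. At the transition state the reacting atoms form a ring of four atoms.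

A synthetic chemist asks two things of a drawing like this: how hard is the shift, and in what sequence do the bonds go? From the structures alone the forecaster reasoned that a four-atom ring would be hard to pass through. It reasoned that N4 would be only a mild attacker and that C3 would be a poor target. The forecaster judged that these hurdles would set the barrier and named a figure for it. On the sequence, it reasoned that N4 would have to engage C3 before C3-O6 could let go of its electron pair. It expected C3-N4 to change before C3-O6. The forecaster argued that one strong bond would break while another formed at a matching pace; the transition state should then sit at the centre of the path. The forecaster pictured all the bond changes passing one saddle, and the path should then run in a single stage.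

Now for the calculation. What follows is electronic energy at B3LYP-D3(BJ)/def2-SVP in the gas phase wherever nothing else is named, with each barrier counted from the minimum at the reactant end of the path. By bond order is meant the Wiberg bond order in the IAO basis, by charge the IAO charge. The three bonds to watch are C3-N4, C3-O6 and C9-N4. In the calculation, at 1% of the stretch of the path in which the bonds change the electronic energy at B3LYP-D3(BJ)/def2-SVP in the gas phase is 18.0 kcal/mol above the minimum at the reactant end of the path, with C3-N4 at 2.14 Å (bond order 0.09), C3-O6 at 1.49 Å (0.88), C9-N4 at 1.41 Å (1.00).

How high does the climb go? The saddle point comes out as a 46.8 kcal/mol barrier in electronic energy above the minimum at the reactant end of the path at B3LYP-D3(BJ)/def2-SVP in the gas phase. A second method gives a 48.2 kcal/mol barrier in electronic energy above the minimum at the reactant end of the path at ωB97M-V/def2-TZVP//B3LYP-D3(BJ)/def2-SVP in the gas phase. On the height of the climb, the blind forecast of 45.0 kcal/mol for the barrier in electronic energy above the minimum at the reactant end of the path at B3LYP-D3(BJ)/def2-SVP in the gas phase lies 1.8 kcal/mol under the calculated value and counts as a hit.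

Where does this top lie? The transition state lies at 29% of the stretch of the path in which the bonds change. As for its position on the path, the blind forecast that the transition state would be central does not hold: judged by how far the bond changes have come, the transition state is early.

With height and place settled, the molecule itself deserves a look. What do the three bonds look like at the top? At 29% of the stretch of the path in which the bonds change the electronic energy at B3LYP-D3(BJ)/def2-SVP in the gas phase is 46.8 kcal/mol above the minimum at the reactant end of the path, with C3-N4 at 1.83 Å (bond order 0.51), C3-O6 at 1.83 Å (0.47), C9-N4 at 1.48 Å (0.86). At 29% of that stretch the path is not yet at its end: the energy there lies 67.0 kcal/mol above the minimum at the product end of the path. Overall the step has a reaction energy of -20.2 kcal/mol in electronic energy between the minima at the two ends of the path at B3LYP-D3(BJ)/def2-SVP in the gas phase.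

How do the three bond changes line up along the path, and at which point is each one partway through? C3-N4 is half changed at 31% of the stretch of the path in which the bonds change, C3-O6 is half changed at 29% of that stretch, and C9-N4 is half changed at 66% of that stretch. Along the path C9-N4 lags behind C3-N4, and along the path C3-O6 changes before C9-N4. Concerning the pair of bonds on C3, the blind forecast that C3-N4 would change before C3-O6 along the path stays open: the calculation does not settle it. The forecast that the path would run in one stage holds: the path has a single stage.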